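`CC[C@:9]1(C2OCCO2)[CH2:7][C:8](=O)[O:2]1`

The bonds to be broken, C7-C9 and O2-C8, stand in the drawn reaction `CC[C@:9]1(C2OCCO2)[CH2:7][C:8](=O)[O:2]1>>CC[C:9](C1OCCO1)=[O:2].O=[C:8]=[CH2:7]`. As drawn, from left to right, this step is a [2+2] cycloreversion of a beta-lactone to a ketene and a carbonyl compound.

The reactant, `CC[C@:9]1(C2OCCO2)[CH2:7][C:8](=O)[O:2]1`, contains a four-membered lactone ring made up of C9, C7, C8 and O2. C8 is the carbonyl carbon of the lactone and carries the exocyclic oxygen. O2 is the ring oxygen, bonded to C8 and to C9. C7 is a methylene carbon lying between C8 and C9. C9 bears an ethyl group and the acetal carbon of a dioxolane ring, and it is drawn as a stereocentre.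

The product side holds no bond between atoms that are unbonded in the reactant. Each of its two new double bonds joins a pair of ring neighbours: C9-O2 rises to a double bond, and C7-C8 rises to a double bond. One product is the ketone `CC[C:9](=[O:2])C1OCCO1`, with C9 as its carbonyl carbon and O2 as its carbonyl oxygen. The other product is the ketene `[CH2:7]=[C:8]=O`, in which C8 stands between the methylene carbon C7 and the exocyclic oxygen of the former lactone.

The comparison is of electronic energies in the gas phase; by reaction energy is meant the difference between the separate, relaxed molecules of the two sides; only the level of the energy changes: the geometries are those of B3LYP-D3(BJ)/def2-SVP. At B3LYP-D3(BJ)/def2-SVP this step's reaction energy is 33.3 kcal/mol; at B3LYP-D3(BJ)/def2-TZVP it is 25.7 kcal/mol: a shift of -7.6 kcal/mol. Among the 167 steps counted for this class, the shift has its median at -5.9 kcal/mol; -7.3 kcal/mol to -5.4 kcal/mol holds eight of ten; this step is among those counted and lies under that span. As to a further step of the class, the reaction energy at B3LYP-D3(BJ)/def2-TZVP is estimated as the one at B3LYP-D3(BJ)/def2-SVP less 5.9 kcal/mol, give or take 1.4 kcal/mol (how far the span above reaches from its median); the margin tells how well the one level can stand in for the other in this class, not how accurate either is. Worked on this step, 33.3 kcal/mol less 5.9 kcal/mol makes 27.4 kcal/mol, where B3LYP-D3(BJ)/def2-TZVP gives 25.7 kcal/mol; the difference, 1.7 kcal/mol, is outside the margin. This step's reaction energy is better taken from ωB97M-V/def2-TZVP, which on the same geometries gives +32.9 kcal/mol.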